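`[N-:1]=[N+:6]=[O:3].C1CC([CH:5]=[CH2:8])C1`

Two bonds have to be made, O3-C8 and N1-C5, and the step as drawn is `[N-:1]=[N+:6]=[O:3].C1CC([CH:5]=[CH2:8])C1>>C1CC([C@@H:5]2[N:1]=[N:6][O:3][CH2:8]2)C1`. As drawn, from left to right, this step is a 1,3-dipolar cycloaddition of nitrous oxide to an alkene.

Read the atoms, one by one. In `[N-:1]=[N+:6]=[O:3]`, N6 stands in the middle, with N1 at one terminus and O3 at the other. The drawing puts a negative formal charge on N1 and a positive one on N6. In `C1CC([CH:5]=[CH2:8])C1`, C5 carries the ring of four carbon atoms and is double-bonded to C8, the terminal methylene carbon. C5 bears one hydrogen and C8 two. The drawing joins O3 to C8 and N1 to C5. In `C1CC([C@@H:5]2[N:1]=[N:6][O:3][CH2:8]2)C1` those two new bonds close a ring of five atoms, C5, N1, N6, O3 and C8, and the ring of four carbon atoms stays on C5. Each of N1 and O3 keeps its bond to N6, and C5 and C8 stay bonded to each other.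

As for how to read the bonds, the bond orders are of Wiberg's kind, in the IAO basis and the charges are IAO charges. Drawn double on the reactant side, O3-N6 and C8-C5 each drops to a single bond in the product. N1-N6 is drawn double on both sides.

Distances and energies lie beyond a drawing; the calculation has to supply them. The setting, unless another is named: electronic energy, B3LYP-D3(BJ)/def2-SVP, the gas phase, with a barrier measured from the complex of the two partners.

Take nothing on trust: how far apart do O3 and C8 stand, and N1 and C5, near the start of the stretch in which the bonds change? The point at 3% of the stretch of the path in which the bonds change has an electronic energy at B3LYP-D3(BJ)/def2-SVP in the gas phase of 13.9 kcal/mol above the complex of the two partners, with 2.46 Å for O3-C8 (bond order 0.05), 2.45 Å for N1-C5 (0.06).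

Now to C8 and C5, the pair drawn double in the alkene.

Where, then, does the transition state lie? 47% of the stretch of the path in which the bonds change lies before the transition state. Is a place along the stretch the one yardstick for that? The two forming bonds have made 41% of their change in bond order at the transition state, on average: by that measure (under 40% early, over 60% late) it is central; where it lies on the way, in per cent of the stretch, is another measure. The path runs in one stage.

How high is the saddle point? The calculation finds a barrier that comes to 26.9 kcal/mol in electronic energy above the complex of the two partners at B3LYP-D3(BJ)/def2-SVP in the gas phase. Right beside it stands a barrier that comes to 30.9 kcal/mol in electronic energy above the complex of the two partners at ωB97M-V/def2-TZVP//B3LYP-D3(BJ)/def2-SVP in the gas phase.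

How long are O3-C8 and N1-C5 on the other side of the transition state? The point at 51% of the stretch of the path in which the bonds change has an electronic energy at B3LYP-D3(BJ)/def2-SVP in the gas phase of 26.7 kcal/mol above the complex of the two partners, with 2.01 Å for O3-C8 (bond order 0.41), 1.98 Å for N1-C5 (0.49). The point at 51% of that stretch is not the path's end: its energy stands 31.2 kcal/mol above the minimum at the product end of the path. Across the step the calculation gives a reaction energy that comes to -4.5 kcal/mol in electronic energy between the minima at the two ends of the path at B3LYP-D3(BJ)/def2-SVP in the gas phase.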